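Let us put the reaction on the board as drawn: `C[CH3:6].O[C:5]1=[C:9]=[CH:8]1>>C[CH2:6][CH:5](O)[C:9]#[CH:8]`. Among the three ring carbons, is it the one bearing the hydroxyl group whose charge turns most toward negative on the way to the transition state?

As drawn, an alkane with two carbons meets a three-membered carbon ring that carries a hydroxyl group, and the product is an open chain with a terminal alkyne and a secondary alcohol. H6-C5 forms, C6-C5 forms, C6-H6 breaks and C5-C8 breaks. To fix our names, partner A is `C[CH3:6]`, which bears H6 and C6, and partner B is `O[C:5]1=[C:9]=[CH:8]1`, which bears C5, C8 and C9. In the calculation, where the path begins, the two partners lie side by side in one complex.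

In e, and in the order reactant end of the path, transition state, product end, the named atoms bear these IAO charges, at B3LYP-D3(BJ)/def2-SVP: H6 0.12, 0.23, 0.16; C6 -0.38, -0.20, -0.24; C5 0.26, 0.13, 0.09; C8 -0.11, -0.19, -0.23; C9 -0.30, -0.33, -0.05. C5 is the ring carbon with the hydroxyl group on it, and the largest shift toward negative charge among the named atoms on the way to the transition state is C5's: 0.13 e. C6 is a methyl carbon of the alkane, next to the other methyl group, and among the named atoms C6 has become more positive by 0.18 e on the way to the transition state, more than any other.

Bond by bond, the Wiberg order (IAO basis, at B3LYP-D3(BJ)/def2-SVP) at the reactant end of the path, the transition state, the product end: H6-C5 0.00, 0.57, 0.91; C6-C5 0.00, 0.39, 0.97; C6-H6 0.96, 0.30, 0.00; C5-C8 1.46, 0.94, 0.02; C8-C9 1.37, 1.86, 2.88. C6-H6 is a carbon-hydrogen bond of the alkane and C5-C8 is a ring bond from the hydroxyl-bearing carbon to the ring carbon that carries a hydrogen; the computed orders show that of the bonds that form or break, C6-H6, which breaks, has come furthest at the transition state, 69% of its change in bond order, and C5-C8, which breaks, least, 36%. We now take each molecule alone in the shape it has when H6 sits between C6 and C5: to reach its shape at the transition state partner B needs 47.0 kcal/mol of electronic energy and partner A 29.1 kcal/mol at B3LYP-D3(BJ)/def2-SVP in the gas phase: the larger part of the distortion is partner B's. Against that distortion the calculation sets an electronic interaction energy of -22.1 kcal/mol between the two distorted partners at the transition state at B3LYP-D3(BJ)/def2-SVP in the gas phase. The Wiberg orders of an atom's own changing bonds, summed at the reactant end of the path, then at the transition state, then at the product end: C5 (H6-C5, C6-C5 and C5-C8): 1.46, 1.90, 1.90, with a value at the transition state that is neither its lowest nor its highest by as much as 0.10; C6 (C6-C5 and C6-H6): 0.96, 0.69, 0.97, with its lowest value at the transition state. For the insertion of C5 into the alkane's carbon-hydrogen bond we arrive at a barrier in electronic energy above the separated molecules at ωB97M-V/def2-TZVP//B3LYP-D3(BJ)/def2-SVP in the gas phase that comes to 56.6 kcal/mol.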